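Start with the groups on and next to the reacting atoms, as the drawing has them: `CC(C)(C)C[S:4][O:7][CH2:8][C:3]#[CH:1]>>CC(C)(C)C[S@:4]([CH:1]=[C:3]=[CH2:8])=[O:7]`. As drawn, from left to right, this step is a [2,3]-sigmatropic rearrangement of a propargylic sulfenate to an allenyl sulfoxide. On the left stands one open-chain molecule. Sulfur S4 carries a neopentyl group and a single bond to oxygen O7. O7 is tied to the methylene carbon C8, and C8 to the alkyne carbon C3, which bears no hydrogen. C3 is triple-bonded to the end carbon C1, which bears one hydrogen. S4, O7, C8, C3 and C1 make a chain of five atoms, with S4 at one end and C1 at the other. On the right stands an open-chain isomer, built from the same atoms. Its sulfur has three partners: the neopentyl group, O7 and C1, and it is drawn with a defined configuration. C1-S4 is the new bond, and it joins the two ends of that chain. C8-O7 is gone, and O7 is now bound to sulfur alone. O7-S4 rises to a double bond. C1-C3, a triple bond on the left, is a double bond on the right. C3-C8 rises to a double bond, which makes C3 the middle carbon of the allene and C8 its methylene end. One set of geometries, optimised at B3LYP-D3(BJ)/def2-SVP, serves both levels; all energies are electronic energies in the gas phase; reaction energies are differences between the reactant and the product, each at its lowest located minimum. At B3LYP-D3(BJ)/def2-SVP this step's reaction energy is 5.6 kcal/mol; at ωB97M-V/def2-TZVP it is -2.9 kcal/mol; the shift is -8.5 kcal/mol; so the reaction energy changes sign with the level. For this class (89 counted steps), the same change of level shifts the reaction energy by -7.8 kcal/mol in the median, by -9.2 kcal/mol to -6.7 kcal/mol in eight of ten; among those counted, this step lies inside that span. For a further step in this class, the estimate of the reaction energy at ωB97M-V/def2-TZVP is the value at B3LYP-D3(BJ)/def2-SVP less 7.8 kcal/mol, usually to within 1.4 kcal/mol, as far as that span reaches from the median; that margin is on the change of level alone. Worked on this step, 5.6 kcal/mol less 7.8 kcal/mol makes -2.2 kcal/mol, where ωB97M-V/def2-TZVP gives -2.9 kcal/mol; the two values lie 0.7 kcal/mol apart, inside the margin.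

How often such an estimate holds was counted on some computed cases of the class; for further cases it may hold less often.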